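Start with the groups on and next to the reacting atoms in the step as drawn, `CO[C:8]1=[C:6]([N+](=O)[O-])[C@H:2]2CC[C@@H:9]1[C:7]2=[O:4]>>CO[C:8]1=[CH:9]CC[CH:2]=[C:6]1[N+](=O)[O-].[C-:7]#[O+:4]`. The ketone carbon C7 bridges C2 and C9 of a six-membered ring. A nitro group sits on C6 and a methoxy group on C8, and these two carbons carry the ring's double bond. C6 is bonded to C2 and C8 to C9, so each substituted alkene carbon stands right next to a bridgehead. The two remaining ring carbons are plain methylene groups.

The step drawn here, read from left to right, is a cheletropic loss of carbon monoxide from a cyclic ketone to a diene. To get there, C2-C7 and C9-C7 break. C2-C6 rises to a double bond, C8-C9 rises to a double bond, C7-O4 rises to a triple bond, and C6-C8 drops to a single bond. C7 and O4 leave as carbon monoxide, and the six-membered ring stays behind.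

Anyone planning around this step has two plain questions. How much energy does it take to lose the bridge, and how far does that number depend on the level of theory? The saddle point and the minima on both sides were optimised at B3LYP-D3(BJ)/def2-SVP, and each other level here is a single point on those structures. Energies are given in electronic energy at B3LYP-D3(BJ)/def2-SVP in the gas phase, unless something else is named, and a barrier is counted from the reactant at its lowest located minimum. The climb from the bridged ketone comes out as a 36.6 kcal/mol barrier in electronic energy above the reactant at its lowest located minimum at B3LYP-D3(BJ)/def2-SVP in the gas phase.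

What do the single points give for the same saddle point? The first of them gives a 33.0 kcal/mol barrier in electronic energy above the reactant at its lowest located minimum at B3LYP-D3(BJ)/def2-TZVP//B3LYP-D3(BJ)/def2-SVP in the gas phase. The second gives a 43.4 kcal/mol barrier in electronic energy above the reactant at its lowest located minimum at PBE0-D3(BJ)/def2-SVP//B3LYP-D3(BJ)/def2-SVP in the gas phase. The third gives a 40.0 kcal/mol barrier in electronic energy above the reactant at its lowest located minimum at PBE0-D3(BJ)/def2-TZVP//B3LYP-D3(BJ)/def2-SVP in the gas phase.

Now the far end of the step, with the diene and carbon monoxide apart from each other. For the whole change the calculation arrives at a 12.9 kcal/mol reaction energy in electronic energy between the separate, relaxed molecules of the two sides at B3LYP-D3(BJ)/def2-SVP in the gas phase. The first single point gives a 6.5 kcal/mol reaction energy in electronic energy between the separate, relaxed molecules of the two sides at B3LYP-D3(BJ)/def2-TZVP//B3LYP-D3(BJ)/def2-SVP in the gas phase. The second gives a 23.3 kcal/mol reaction energy in electronic energy between the separate, relaxed molecules of the two sides at PBE0-D3(BJ)/def2-SVP//B3LYP-D3(BJ)/def2-SVP in the gas phase. The third gives an 18.1 kcal/mol reaction energy in electronic energy between the separate, relaxed molecules of the two sides at PBE0-D3(BJ)/def2-TZVP//B3LYP-D3(BJ)/def2-SVP in the gas phase.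

Back to the barrier: how far does each single point stand from the level of the geometry? Taking them in the same order, set against B3LYP-D3(BJ)/def2-SVP, B3LYP-D3(BJ)/def2-TZVP//B3LYP-D3(BJ)/def2-SVP lowers the barrier, counted from the reactant at its lowest located minimum, by 3.7 kcal/mol, both in electronic energy in the gas phase. For the next one, set against B3LYP-D3(BJ)/def2-SVP, PBE0-D3(BJ)/def2-SVP//B3LYP-D3(BJ)/def2-SVP raises the barrier, counted from the reactant at its lowest located minimum, by 6.7 kcal/mol, both in electronic energy in the gas phase. Finally, set against B3LYP-D3(BJ)/def2-SVP, PBE0-D3(BJ)/def2-TZVP//B3LYP-D3(BJ)/def2-SVP raises the barrier, counted from the reactant at its lowest located minimum, by 3.4 kcal/mol, both in electronic energy in the gas phase.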